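On the board we have two molecules before anything changes: a furan that carries a bromine next to the ring oxygen, and an aldehyde with a vinyl group on its carbonyl carbon. `Br[c:5]1o[cH:7][cH:1][cH:3]1.C=C[CH:9]=[O:8]>>C=C[C@H:9]1[C@:5]2(Br)O[C@@H:7]([CH:1]=[CH:3]2)[O:8]1` In the drawing the carbonyl group adds across the two carbons that flank the furan oxygen: C5-C9 forms and C7-O8 forms, and an oxygen-bridged bicycle results. In the calculation at the reactant end of the path the two partners lie side by side in one complex.

Atom by atom, the IAO charge, at B3LYP-D3(BJ)/def2-SVP, in e at the reactant end of the path, then at the transition state, then at the product end: C5 0.06, 0.08, 0.15; C3 -0.20, -0.14, -0.15; C1 -0.19, -0.17, -0.16; C7 0.03, 0.19, 0.26; C9 0.25, 0.12, 0.08; O8 -0.38, -0.45, -0.41.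

C9 is the carbonyl carbon of the aldehyde, with the vinyl group on one side and the oxygen O8 on the other, and the largest shift toward negative charge among the labelled atoms on the way to the transition state is C9's: 0.13 e. C7 is the furan carbon that bears a hydrogen and sits beside the ring oxygen, opposite the brominated carbon; on the way to the transition state C7 has become more positive by 0.16 e: the largest such shift among the labelled atoms.

The Wiberg bond orders (IAO basis, at B3LYP-D3(BJ)/def2-SVP) of the bonds that change, again at the reactant end of the path, the transition state and the product end: C5-C9 0.01, 0.52, 0.91; C7-O8 0.01, 0.44, 0.91; C3-C1 1.25, 1.62, 1.89; C5-C3 1.58, 1.19, 0.99; C1-C7 1.64, 1.20, 0.98; C9-O8 1.86, 1.32, 0.94.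

A synchronicity of 1 would mean that the bonds that form or break (C5-C9 and C7-O8) have all gone through the same share of their change in bond order at the transition state; it is 0.92, and the bonds that only change their order are not counted in it. The reacting atoms close a ring of six at the endo transition state, and we look at C5-C9, the carbon-carbon bond to the brominated carbon: C5-C9 makes up 60% of the stretching of the two forming bonds in the transition state's imaginary mode (578i cm-1): the largest share. Added up over the changing bonds that end at one atom, the Wiberg orders at the reactant end of the path, at the transition state and at the product end come to: C9 (C5-C9 and C9-O8): 1.87, 1.84, 1.85, the same within 0.10 at all three; C7 (C7-O8 and C1-C7): 1.65, 1.64, 1.89, at the transition state neither lowest nor highest by as much as 0.10.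

For the climb to this transition state, with the carbonyl group of the aldehyde and the furan ring both engaged, the computed result is a 24.7 kcal/mol barrier in electronic energy above the separated molecules at ωB97M-V/def2-TZVP//B3LYP-D3(BJ)/def2-SVP in the gas phase.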